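`[CH3:7][OH:9].COC[C:5](c1cccc(C(F)(F)F)c1)=[O:4]`

Two bonds have to be made, H7-C5 and H9-O4, and two have to be broken, H7-C7 and O9-H9, in the reaction `[CH3:7][OH:9].COC[C:5](c1cccc(C(F)(F)F)c1)=[O:4]>>[CH2:7]=[O:9].COC[C@@H:5](c1cccc(C(F)(F)F)c1)[OH:4]`. As drawn, from left to right, this step is an uncatalysed transfer of two hydrogens from an alcohol to a carbonyl group. The alcohol is methanol. Its carbon, C7, bears three hydrogens, H7 among them, and is joined by a single bond to O9, which bears H9. The carbonyl partner is a ketone. Its carbonyl carbon, C5, is joined by a double bond to O4 and carries two further substituents: a methoxymethyl group, attached through its methylene carbon, and a benzene ring with a trifluoromethyl group meta to the point of attachment. Neither C5 nor O4 bears a hydrogen in the ketone. H7 is the hydrogen that passes between the two carbons: H7-C7 breaks and H7-C5 forms. H9 is the hydrogen that passes between the two oxygens: O9-H9 breaks and H9-O4 forms. C7-O9 rises to a double bond and C5-O4 drops to a single bond. The new double bond makes formaldehyde, with two unnamed hydrogens on C7. The other product is a secondary alcohol in which C5 now bears the former H7 and O4 bears the former H9. C5 is a stereocentre there, drawn in one configuration. In this class two molecules meet at the saddle point; level, geometries and harmonic frequencies: B3LYP-D3(BJ)/def2-SVP, gas phase; both barriers count from the separated molecules. To the electronic barrier is added the change in zero-point energy, the energy that a molecule's vibrations keep even at absolute zero. This step's barrier: 22.0 kcal/mol in electronic energy, 19.1 kcal/mol with zero-point energy; the correction is -2.9 kcal/mol. 131 of this class's steps give a median correction of -2.4 kcal/mol; their middle four fifths span -2.9 kcal/mol to -2.0 kcal/mol; the step told here lies at the lower end of that range. On a further step of the class take 2.4 kcal/mol off the electronic barrier and keep a margin of 0.5 kcal/mol: that held in at least four of five counted steps. Checked on this step itself: 19.6 kcal/mol from the rule, 19.1 kcal/mol from the calculation, a distance of 0.5 kcal/mol, inside the margin. B3LYP-D3(BJ)/def2-SVP puts this step's electronic barrier too low: on the same geometries ωB97M-V/def2-TZVP gives 30.7 kcal/mol.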